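`C=[C:5](N)/[C:8]([OH:3])=[CH:9]/C(=O)O`

A hydroxyl group sits on C8, and an amino group and a methylene end sit on its neighbour C5, in the step `C=[C:5](N)/[C:8]([OH:3])=[CH:9]/C(=O)O>>[H]/[O+:3]=[C-:8]\[CH:9](C(=O)O)[C:5](=C)N`. Sorted by what happens to the bonds, this step stands with steps that start from one molecule, from a public data set, recomputed alike, in which likewise a carbon-carbon bond forms, a carbon-carbon bond breaks, a carbon-oxygen single bond becomes a double bond and a carbon-carbon double bond becomes a single bond. In the steps of one class the same bonds change and the same ones share an atom; the members have at most 10 non-hydrogen atoms.

What is the reactant made of? It is one open chain of five carbon atoms with two carbon-carbon double bonds, one from the methylene end to C5 and one from C8 to C9. C5 and C8 are joined by a single bond, so C8 stands between C5 and C9. C9 bears one hydrogen and a carboxylic acid group.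

Which bonds change between the labelled atoms? C8-C5 breaks and C5-C9 forms in the same step, so C5 changes its carbon partner from C8 to C9. C8-C9 drops to a single bond, and C8-O3 rises to a double bond. At the saddle point C5, C8 and C9 form a three-membered ring, with O3 outside it.

What is new in the product? C9 now bears C5, C8, its hydrogen and the carboxylic acid group, each by a single bond. C8 has two neighbours, O3 and C9, and a formal negative charge, and O3 bears a formal positive charge.

Both barriers are electronic energies in the gas phase, counted from the minimum at the reactant end of the path, on geometries from B3LYP-D3(BJ)/def2-SVP. From B3LYP-D3(BJ)/def2-SVP to ωB97M-V/def2-TZVP this step's barrier goes from 82.9 kcal/mol to 80.6 kcal/mol: by -2.3 kcal/mol. In its class, 73 steps computed alike, the same change comes to -2.7 kcal/mol in the median and to between -4.4 kcal/mol and -0.3 kcal/mol in eight of ten: this step lies inside that span. What to allow for on a next step of this class computed alike: 2.4 kcal/mol around the barrier at B3LYP-D3(BJ)/def2-SVP with the class's median added, as in eight of ten or more of these steps. Left as it stands, this step's 82.9 kcal/mol at B3LYP-D3(BJ)/def2-SVP lies 2.3 kcal/mol from its barrier at ωB97M-V/def2-TZVP; once the median is added the distance is 0.4 kcal/mol (the sum: 80.2 kcal/mol): within the allowance. This step is itself among the 73 steps counted.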